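In `C[C@@:1](C(=O)C(F)(F)F)([CH2:2][CH:9]=[CH2:3])[CH:7]=[CH2:8]>>C/[C:1](C(=O)C(F)(F)F)=[CH:7]\[CH2:8][CH2:3][CH:9]=[CH2:2]`, which bonds change, and how high is the barrier of this step?

Start with the bonds that have to be made and broken: C3-C8 forms and C2-C1 breaks. The rest of the step concerns where the double bonds end up. C9-C2 rises to a double bond, and C1-C7 rises to a double bond. C3-C9 drops to a single bond, and C7-C8 drops to a single bond.

Now see how those labels sit in the reactant. C1 is a quaternary carbon with four different groups: a methyl group, a trifluoroacetyl group, a vinyl group made of C7 and C8, and an allyl group running from C2 through C9 to C3. Walk along the chain from one terminal methylene to the other and you meet C3, C9, C2, C1, C7 and C8. That is six carbons in a row, with a double bond at each end of the row and two saturated carbons, C2 and C1, in the middle. The outer atoms of the row, C3 and C8, are the pair that join up. The two middle atoms are the pair that part.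

Read the product the same way. C8 and C3 are now neighbouring methylene groups in an open chain. C2, a saturated methylene in the reactant, is now a terminal methylene doubly bonded to C9. C1 is a stereocentre as drawn in the reactant and a double-bond carbon in the product, where it holds the methyl group, the trifluoroacetyl group and C7. As drawn, the methyl group and C8 stand on the same side of the C1-C7 double bond. The carbonyl carbon stays on C1, and in the product it sits next to a double bond, which it does not in the reactant. At the transition state the reacting atoms form a ring of six atoms, and the calculation finds a boat, with the trifluoroacetyl carbonyl group s-cis to the forming C1-C7 double bond.

Each number in a solvent rests on single points at the gas-phase geometries, in electronic energy at B3LYP-D3(BJ)/def2-SVP, and is set against the gas phase; the barrier is counted from the minimum at the reactant end of the path; up to 0.5 kcal/mol counts as about the same.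

This step has a barrier of 29.5 kcal/mol in the gas phase in the calculation.

The conductor-like model lowers the barrier by 1.3 kcal/mol in acetonitrile and lowers it by 0.7 kcal/mol in toluene.

SMD lowers the barrier by 1.4 kcal/mol in acetonitrile and lowers it by 0.9 kcal/mol in toluene.

The conductor-like model and SMD lie within 0.5 kcal/mol of each other in the barrier, for each solvent.

By charge is meant the IAO charge.

The labelled atoms are the six carbons of the chain, C1, C2, C3, C7, C8 and C9: C3-C8 forms, C2-C1 breaks, C9-C2 and C1-C7 rise to double bonds, and C3-C9 and C7-C8 drop to single bonds.

The labelled atoms bear about as much charge, whatever its sign, at the transition state as at the reactant end of the path.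

In every 100 steps computed alike whose labelled atoms bear about as much charge, signs aside, at the transition state, acetonitrile in the conductor-like model lowers the barrier in 51, raises it in 16 and leaves it about the same in 33: this step belongs to the 51 with the lower barrier; in SMD acetonitrile lowers this step's barrier. On the same geometries the more reliable ωB97M-V/def2-TZVP gives this step a gas-phase barrier of 40.2 kcal/mol.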